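`CO[C:11]1=[CH:6][C@H:10]2[C:9](=O)[O:5][C@@H:4]1[C:7](C)=[C:3]2C(F)(F)F>>CO[c:11]1[cH:6][cH:10][c:3](C(F)(F)F)[c:7](C)[cH:4]1.O=[C:9]=[O:5]`

`C[C:7]1=[C:3](C(F)(F)F)[C@H:10]2[C:9](=O)[O:5][C@@H:4]1[C:11](C(F)(F)F)=[CH:6]2>>O=[C:9]=[O:5].C[c:7]1[cH:4][c:11](C(F)(F)F)[cH:6][cH:10][c:3]1C(F)(F)F`

Each of the two reactions drawn here, read from left to right, is a retro-Diels-Alder loss of carbon dioxide from the bicyclic adduct of a 2-pyrone and an alkyne.

The one change between the two starting materials is the group on C11: the methoxy member carries a methoxy group there, the trifluoromethyl member a trifluoromethyl group. The rest of the skeleton is identical in both. Each starting material is a six-membered carbon ring with a lactone bridge across it. C10 and C4 are the bridgehead carbons. The lactone bridge runs from C10 through the carbonyl carbon C9 and the ring oxygen O5 to C4. The other two bridges are double bonds: C6-C11, with a hydrogen on C6 and the varied group on C11, and C3-C7, with a trifluoromethyl group on C3 and a methyl group on C7.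

In both reactions two bonds break, C10-C9 and C4-O5, and no bond forms between atoms that were apart. O5-C9 rises to a double bond, and C9 with its two oxygens is the carbon dioxide. The ring carbons C3, C4, C6, C7, C10 and C11 end up as a benzene ring. The varied group sits next to a reacting atom: C11 is in neither breaking bond, and it is bonded directly to C4, one end of C4-O5. The products of each reaction are carbon dioxide and that ring, which keeps its three groups on C3, C7 and C11 and has hydrogens on C4, C6 and C10.

No lower barrier is named where the two lie within 1.0 kcal/mol; the two barriers have the same kind of zero: the reactant at its lowest located minimum; one set of geometries, from B3LYP-D3(BJ)/def2-SVP, serves both levels; the kind of energy and the medium stay the same throughout: electronic energy, in the gas phase.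

At B3LYP/def2-SVP the barrier is 19.7 kcal/mol for the methoxy member and 18.3 kcal/mol for the trifluoromethyl member: the trifluoromethyl member has the lower barrier, by 1.4 kcal/mol.

The methoxy member's barrier stands at 19.1 kcal/mol and the trifluoromethyl member's at 18.1 kcal/mol at B3LYP-D3(BJ)/def2-SVP: 1.0 kcal/mol apart, and so too close to call.

Going from B3LYP/def2-SVP to B3LYP-D3(BJ)/def2-SVP, the barrier of the methoxy member moves by -0.6 kcal/mol, that of the trifluoromethyl member by -0.2 kcal/mol; the gap, the trifluoromethyl member's barrier less the methoxy member's, goes from -1.4 kcal/mol to -1.0 kcal/mol: a move of 0.4 kcal/mol.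

With 329 pairs of 247 reactions of this class counted, the sizes of the moves have these medians: 0.3 kcal/mol for a barrier, 0.1 kcal/mol for a gap; for eight of ten gaps the move is 0.3 kcal/mol or less; the order that is called at B3LYP/def2-SVP, in 126 pairs, stands at B3LYP-D3(BJ)/def2-SVP in 116, is turned round in none and is too close to call in 10; this pair is one of those counted.

With a further pair of the class in view, the estimate of the gap at B3LYP-D3(BJ)/def2-SVP is the gap at B3LYP/def2-SVP, to within 0.3 kcal/mol in eight cases of ten; a barrier by itself moves by 0.3 kcal/mol in the median, at least twice as far as a gap (0.1 kcal/mol); none of these numbers says how accurate either level is.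

Worked on this pair: a move of 0.4 kcal/mol, beyond the allowance of 0.3 kcal/mol; the trifluoromethyl member has the lower barrier at B3LYP/def2-SVP; at B3LYP-D3(BJ)/def2-SVP the two are too close to call.

How often such an estimate holds was counted on some computed cases of the class; for further cases it may hold less often.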